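`COCc1ccc[n:8]c1.C=C[CH2:3][Cl:7]`

The pyridine ring of the first reactant carries a methoxymethyl group on a carbon one ring atom away from N8, and N8 itself bears no substituent. In the second reactant, allyl chloride, C3 is a methylene carbon that holds Cl7 on one side and a vinyl group on the other. The reaction as drawn joins the two: `COCc1ccc[n:8]c1.C=C[CH2:3][Cl:7]>>C=C[CH2:3][n+:8]1cccc(COC)c1.[Cl-:7]`. N8-C3 forms and C3-Cl7 breaks in the same step, so N8 ends with a formal positive charge and Cl7 leaves as chloride. The step drawn here, read from left to right, is a Menshutkin-type alkylation of an azine at nitrogen by an alkyl halide.

From these structures, the vinyl group beside C3 should stabilise the saddle point through overlap of its pi system, which would give a barrier below that of a saturated alkyl chloride. The forecaster judged the methoxymethyl group to be roughly neutral electronically. The nitrogen should then be about as nucleophilic as in unsubstituted pyridine. Chloride would be a moderate leaving group and should hold the barrier above those of the bromide and the iodide. The forecaster reasoned that charge separation would govern the reaction energy. Forming ions from neutral molecules should cost energy in the absence of a medium, but the medium would stabilise the pyridinium cation and the small chloride anion. The forecaster concluded that the step would be exergonic. It reasoned that the new carbon-nitrogen bond would be stronger than the carbon-chlorine bond it replaces. The transition state was thought to gain from solvation as well.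

The level is ωB97M-V/def2-TZVP//B3LYP-D3(BJ)/ma-def2-SVP (with p functions on hydrogen) in a conductor-like polarizable continuum model of acetonitrile and the energies are given in electronic energy, unless something else is named; a barrier is counted from the separated molecules; the geometries were optimised in that medium too. The step has a barrier in electronic energy above the separated molecules at ωB97M-V/def2-TZVP//B3LYP-D3(BJ)/ma-def2-SVP (with p functions on hydrogen) in a conductor-like polarizable continuum model of acetonitrile that comes to 16.9 kcal/mol. On the height of this climb, the blind forecast of 20.0 kcal/mol for the barrier in electronic energy above the separated molecules at ωB97M-V/def2-TZVP//B3LYP-D3(BJ)/ma-def2-SVP (with p functions on hydrogen) in a conductor-like polarizable continuum model of acetonitrile came out 3.1 kcal/mol too high.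

The same saddle point admits a second count. The step then has a barrier in electronic energy above the complex of the two partners at ωB97M-V/def2-TZVP//B3LYP-D3(BJ)/ma-def2-SVP (with p functions on hydrogen) in a conductor-like polarizable continuum model of acetonitrile that comes to 20.5 kcal/mol. The distance between the two zeros can also be read at the level of the geometries. Counted from the complex of the two partners the barrier in electronic energy at B3LYP-D3(BJ)/ma-def2-SVP (with p functions on hydrogen) in a conductor-like polarizable continuum model of acetonitrile is 4.4 kcal/mol higher than counted from the separated molecules. One caution: in a basis of this size each partner borrows the other's basis functions once the two are close, which lowers the complex and the transition state by a few kcal/mol against the separated molecules (basis-set superposition).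

The next question is what the method alone does to the height of the saddle point. Keeping the structures of the saddle point and of the minima on both sides as B3LYP-D3(BJ)/ma-def2-SVP (with p functions on hydrogen) gave them, the barrier in electronic energy above the separated molecules in a conductor-like polarizable continuum model of acetonitrile is 7.8 kcal/mol at B3LYP-D3(BJ)/ma-def2-SVP (with p functions on hydrogen), 10.8 kcal/mol at B3LYP-D3(BJ)/def2-TZVP, 14.7 kcal/mol at PBE0-D3(BJ)/def2-TZVP and 16.9 kcal/mol at ωB97M-V/def2-TZVP.

Where does the step lead? The step ends with a reaction energy in electronic energy between the minima at the two ends of the path at ωB97M-V/def2-TZVP//B3LYP-D3(BJ)/ma-def2-SVP (with p functions on hydrogen) in a conductor-like polarizable continuum model of acetonitrile that comes to -14.5 kcal/mol. It also has a reaction energy in electronic energy between the minima at the two ends of the path at B3LYP-D3(BJ)/ma-def2-SVP (with p functions on hydrogen) in a conductor-like polarizable continuum model of acetonitrile that comes to -21.9 kcal/mol. The two sides show a reaction energy in electronic energy between the separate, relaxed molecules of the two sides at ωB97M-V/def2-TZVP//B3LYP-D3(BJ)/ma-def2-SVP (with p functions on hydrogen) in a conductor-like polarizable continuum model of acetonitrile that comes to -12.1 kcal/mol. The blind forecast of -8.0 kcal/mol for the reaction energy in electronic energy between the separate, relaxed molecules of the two sides at ωB97M-V/def2-TZVP//B3LYP-D3(BJ)/ma-def2-SVP (with p functions on hydrogen) in a conductor-like polarizable continuum model of acetonitrile came out 4.1 kcal/mol too high.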